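`Br[C:6]#[N+:3][O-:2].CS(=O)(=O)[C:4]#[N:7]`

Notes to self, substituents first: bromine sits on C6 of the nitrile oxide, and a methylsulfonyl group sits on C4 of the nitrile. The step as drawn: `Br[C:6]#[N+:3][O-:2].CS(=O)(=O)[C:4]#[N:7]>>CS(=O)(=O)[c:4]1[o:2][n:3][c:6](Br)[n:7]1`. As drawn, from left to right, this step is a 1,3-dipolar cycloaddition of a nitrile oxide to a nitrile.

On the left, `[O-:2][N+:3]#[C:6]Br` is a chain of bromine, C6, N3 and O2, with a triple bond C6-N3, a formal plus charge on N3 and a formal minus charge on O2. Its partner `CS(=O)(=O)[C:4]#[N:7]` is methanesulfonyl cyanide: C4 has a triple bond to N7 and a single bond to the sulfur, which also carries two oxo oxygens and a methyl group. On the right, `CS(=O)(=O)[c:4]1[n:7][c:6](Br)[n:3][o:2]1` is one neutral molecule, a five-membered ring with the atoms in the order O2, N3, C6, N7, C4. Two bonds are new: C6-N7 joins the bromine-bearing carbon to the nitrile nitrogen, and O2-C4 joins the oxide oxygen to the sulfonyl-bearing carbon. No drawn bond is gone outright, and no atom leaves. C6-N3 and N7-C4, triple on the left, are ring bonds on the right.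

The comparison is of electronic energies in the gas phase; the two levels differ in how the energy is computed, not in the structures: the geometries are those of B3LYP-D3(BJ)/def2-SVP; a reaction energy is the difference between the separate, relaxed molecules of the two sides. From M06-2X/def2-TZVP to ωB97M-V/def2-TZVP this step's reaction energy goes from -63.3 kcal/mol to -67.2 kcal/mol, a shift of -3.9 kcal/mol. In this class, with 66 steps counted, the median shift is -3.9 kcal/mol, with eight of ten between -4.5 kcal/mol and -2.7 kcal/mol; this step is among those counted and lies inside that span. On a further step of the class, take 3.9 kcal/mol off the value at M06-2X/def2-TZVP, and the result estimates that step's reaction energy at ωB97M-V/def2-TZVP, with a margin of 1.2 kcal/mol, that span's farthest reach from its median; such a margin covers the move from one level to the other and says nothing of the error left at the second. On this step -63.3 kcal/mol less 3.9 kcal/mol gives -67.2 kcal/mol, which is the value computed at ωB97M-V/def2-TZVP to the tenth.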